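What sits on and next to the reacting atoms in `C=[C:9]=[N:4][C:8](N)(O)[C:6](C)=O>>C=[C:9](/[N:4]=[C:8](\N)O)[C:6](C)=O`? C8 is a saturated carbon that carries an amino group, a hydroxyl group, N4 and C6. C6 is the carbonyl carbon of an acetyl group, with a methyl group on it. C9 is the middle atom of a cumulated chain: it has a double bond to a methylene end on one side and a double bond to N4 on the other. N4 stands between C9 and C8 and bears no hydrogen. Its class: steps of two public data sets, computed anew, in which bonds between the same elements form, break and change their order in the same pattern.

What kind of change relates the two molecules? Both are open chains with the same atoms, so the two are isomers, and no ring is drawn on either side. They differ in where the acetyl group is attached and in where the double bond to N4 lies.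

Which bonds change? C8-C6 breaks and C6-C9 forms. C8-N4 rises to a double bond, and C9-N4 drops to a single bond. C6 keeps its methyl group and its carbonyl oxygen, and every hydrogen stays on the atom that holds it in the reactant.

What does the product bear at the reacting atoms? C9 now bears the methylene end, N4 and the acetyl group. C8 now bears the amino group, the hydroxyl group and a double bond to N4.

What shape do the reacting atoms take at the saddle point? There, C6, C8, N4 and C9 form a ring of four atoms.

Gas phase, electronic energies, barriers from the minimum at the reactant end of the path; the geometries come from B3LYP-D3(BJ)/def2-SVP.

The barrier of this step: 67.7 kcal/mol at B3LYP/def2-SVP; 67.0 kcal/mol at B3LYP-D3(BJ)/def2-SVP; the move, -0.7 kcal/mol. Its class, 135 steps computed alike, has a median of -0.6 kcal/mol for that change, with eight of ten from -1.4 kcal/mol to +0.3 kcal/mol: this step lies inside that span. For a next step of this class computed alike: add the class's median to the barrier at B3LYP/def2-SVP and allow for 0.9 kcal/mol: in eight of ten or more of these steps the sum lay that near the barrier at B3LYP-D3(BJ)/def2-SVP. This step's own sum, 67.1 kcal/mol, misses its barrier at B3LYP-D3(BJ)/def2-SVP by 0.1 kcal/mol: within the allowance; without the median added the miss is 0.7 kcal/mol; this step is itself among the 135 steps counted.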